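Bonds to break and make, read off `C[C:7]1=[C:3](C(F)(F)F)[CH2:6][O:5][C:2](=O)[CH2:9]1>>C[C:7]([C:3](C(F)(F)F)=[CH2:6])=[CH2:9].O=[C:2]=[O:5]`: C9-C2 and C6-O5 break, and no pair of atoms that stood apart in the reactant ends up bonded. As drawn, from left to right, this step is a retro-hetero-Diels-Alder loss of carbon dioxide from a 3,6-dihydro-2-pyranone to a diene.

The reactant is a six-membered ring that runs C7, C3, C6, O5, C2, C9 and back to C7. It holds one ring double bond, C7-C3, and an ester group: C2 is the carbonyl carbon, bonded to the ring oxygen O5 on one side and to C9 on the other. C9 and C6 are both methylene carbons. C9 links C2 to C7, and C6 links O5 to C3. Beyond the ring, C7 bears a methyl group and C3 bears a trifluoromethyl group, one at each end of the ring double bond. The only other non-hydrogen atom is the carbonyl oxygen on C2. Every one of the six ring bonds changes.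

Breaking C9-C2 and C6-O5 cuts the ring into two pieces. C2 and O5 come away with the carbonyl oxygen as carbon dioxide, in which O5-C2 rises to a double bond. In the remaining carbon chain, C9-C7 and C3-C6 each rise to a double bond and C7-C3 drops to a single bond. This gives an open-chain diene with methylene ends at C9 and C6, and with the methyl group still on C7 and the trifluoromethyl group still on C3.

Electronic energies in the gas phase, barriers from the reactant at its lowest located minimum; both levels on geometries from B3LYP-D3(BJ)/def2-SVP. The barrier of this step: 40.2 kcal/mol at B3LYP/def2-SVP; 39.2 kcal/mol at B3LYP-D3(BJ)/def2-SVP; the move, -1.0 kcal/mol. The class's own record, 476 steps computed alike: a median move of -1.0 kcal/mol, eight of ten from -1.7 kcal/mol to -0.1 kcal/mol: this step lies inside that span. The barrier at B3LYP/def2-SVP with the class's median added came within 0.9 kcal/mol of the barrier at B3LYP-D3(BJ)/def2-SVP in eight of ten or more of these steps: allow for as much on a next step of the class. On this step itself 40.2 kcal/mol with the median added gives 39.2 kcal/mol, 0.0 kcal/mol from the 39.2 kcal/mol at B3LYP-D3(BJ)/def2-SVP: within that allowance.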